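A: What stays the same in both reactions is the frame. Drawn with labels, the trifluoroacetyl member is `CC(C)(C)[S@@:9](=O)[O:6][CH2:8][C:5](C(=O)C(F)(F)F)=[CH2:1]>>CC(C)(C)[S:9](=O)([CH2:1][C:5](C(=O)C(F)(F)F)=[CH2:8])=[O:6]` and the acetoxy member is `CC(=O)O[C:5](=[CH2:1])[CH2:8][O:6][S@@:9](=O)C(C)(C)C>>CC(=O)O[C:5]([CH2:1][S:9](=O)(C(C)(C)C)=[O:6])=[CH2:8]`.

B: Read the frame for me.

A: Sulfur S9 bears a tert-butyl group and a doubly bonded oxygen. O6 links S9 to the methylene carbon C8, and C8 is bonded to C5, which carries the double bond to C1. C1-S9 forms and C8-O6 breaks, while C5-C8 and O6-S9 rise to double bonds and C1-C5 drops to a single bond. The reacting atoms C1, C5, C8, O6 and S9 make a ring of five atoms at the transition state.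

B: And what differs?

A: The group on C5: trifluoroacetyl, bonded through its carbonyl carbon, in one member; acetoxy, bonded through an oxygen, in the other. C5 is the end of neither the forming nor the breaking bond, and it stands next to C1 and next to C8, which are.

B: Two questions, then. How high does each barrier come out with its group in place? And what happens to the forming and the breaking bond at each transition state?

A: What follows is electronic energy at ωB97M-V/def2-TZVP on geometries from B3LYP-D3(BJ)/def2-SVP in the gas phase, with each barrier counted from the reactant at its lowest located minimum, wherever nothing else is named. In the calculation, going from the trifluoroacetyl member to the acetoxy member raises the barrier in electronic energy above the reactant at its lowest located minimum at ωB97M-V/def2-TZVP//B3LYP-D3(BJ)/def2-SVP in the gas phase by 15.4 kcal/mol, from 22.7 kcal/mol to 38.1 kcal/mol.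

B: And with the method used for the geometries?

A: There, the barrier in electronic energy above the reactant at its lowest located minimum at B3LYP-D3(BJ)/def2-SVP in the gas phase for the trifluoroacetyl member, 27.0 kcal/mol, is lower than that for the acetoxy member, 36.0 kcal/mol.

B: Now the transition states, one bond at a time. What is the measure of a bond's change?

A: Bond orders are Wiberg bond orders in the IAO basis, at B3LYP-D3(BJ)/def2-SVP.

B: Start with C1-S9, at the far end of the double bond from C8. How far has it come?

A: In the optimised structures, the share of its change in bond order that C1-S9 has made at the transition state of the acetoxy member, 31%, is smaller than that at the transition state of the trifluoroacetyl member, 75%.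

B: And C8-O6, on the other side of C5?

A: For this bond, the share of its change in bond order that C8-O6 has made at the transition state of the trifluoroacetyl member, 34%, is smaller than that at the transition state of the acetoxy member, 63%.

B: Inside each member, which of the two bonds is further along?

A: At the transition state of the trifluoroacetyl member, C8-O6 is less advanced than C1-S9, while C8-O6 is further along than C1-S9 at the transition state of the acetoxy member.

B: Averaged over both bonds?

A: The mean share of their change in bond order that the two forming and breaking bonds have made at the transition state of the trifluoroacetyl member, 55%, is larger than that at the transition state of the acetoxy member, 47%.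

B: How evenly do the two change, and where on the path does the saddle point sit?

A: The synchronicity at the transition state of the trifluoroacetyl member, 0.62, and that at the transition state of the acetoxy member, 0.67, are about the same, and the transition state is central in both members.

B: Where does each step end?

A: The products are `[CH2:8]=[C:5]([CH2:1][S:9](=O)(=[O:6])C(C)(C)C)C(=O)C(F)(F)F` and `[CH2:8]=[C:5]([CH2:1][S:9](=O)(=[O:6])C(C)(C)C)OC(C)=O`, each with S9 bearing C1, the tert-butyl group and two oxygens. For the step as a whole, the reaction energy in electronic energy between the reactant and the product, each at its lowest located minimum at ωB97M-V/def2-TZVP//B3LYP-D3(BJ)/def2-SVP in the gas phase for the trifluoroacetyl member, -11.7 kcal/mol, and that for the acetoxy member, -11.1 kcal/mol, are about the same.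

B: Does the share of C8-O6 go along with the barrier in this pair?

A: In this pair the lower barrier in electronic energy above the reactant at its lowest located minimum at ωB97M-V/def2-TZVP//B3LYP-D3(BJ)/def2-SVP in the gas phase goes with the smaller share of its change in bond order that C8-O6 has made at the transition state.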